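`CC(C)[N:9]=[N+:8]=[N-:7].c1coc(C[C:4]#[CH:5])n1`

Must N9-C4 and N7-C5 both be made in `CC(C)[N:9]=[N+:8]=[N-:7].c1coc(C[C:4]#[CH:5])n1>>CC(C)[n:9]1[n:8][n:7][cH:5][c:4]1Cc1ncco1`, and which bonds have to be broken?

The step drawn here, read from left to right, is a 1,3-dipolar cycloaddition of an azide to an alkyne.

Yes, both are made, and they are the two new bonds on the product side. N9-C4 joins the azide nitrogen that carries the isopropyl group to the internal carbon of the alkyne. N7-C5 joins the outer nitrogen of the azide to the alkyne carbon that carries hydrogen. No bond is drawn as gone on the product side.

Now take the molecules in turn. On the left, isopropyl azide is a chain of three nitrogens, N9, N8 and N7, with a formal plus charge on N8 and a formal minus charge on N7. Its partner is a terminal alkyne, in which C4 also carries a methylene group. That methylene links to an oxazole ring at the carbon between the ring oxygen and the ring nitrogen. On the right stands a single molecule, a triazole with five ring atoms in the order N9, N8, N7, C5, C4, and the formal charges of the azide are absent from it. C4-C5, the triple bond of the alkyne, is a ring bond of the triazole. The carbon with the methylene group stands next to the nitrogen with the isopropyl group.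

Reaction energies are differences between the separate, relaxed molecules of the two sides; only the level of the energy changes: the geometries are those of B3LYP-D3(BJ)/def2-SVP; the comparison is of electronic energies in the gas phase. For this step the calculation gives a reaction energy of -78.1 kcal/mol at B3LYP-D3(BJ)/def2-SVP and of -69.1 kcal/mol at B3LYP-D3(BJ)/def2-TZVP, a shift of +9.0 kcal/mol. In this class, with 427 steps counted, shifts run from +7.1 kcal/mol to +9.3 kcal/mol in eight cases of ten, with a median of +8.2 kcal/mol; this step, one of those counted, lies inside that span. On a further step of the class, add 8.2 kcal/mol to the value at B3LYP-D3(BJ)/def2-SVP, and the result estimates its reaction energy at B3LYP-D3(BJ)/def2-TZVP; the margin is 1.1 kcal/mol, that span's farthest reach from its median; the margin is on the shift between the two levels alone, not on how accurate either level is. Worked on this step, -78.1 kcal/mol plus 8.2 kcal/mol makes -69.9 kcal/mol, against -69.1 kcal/mol at B3LYP-D3(BJ)/def2-TZVP; 0.8 kcal/mol apart, inside the margin.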